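In `C1C[CH2:1]/[C:9]1=[O+:3]\[O-:4]>>C1C[CH:1]=[C:9]1[O:3][OH:4]`, one bond has to be made, H1-O4, and one has to be broken, H1-C1. The two structures can be read atom by atom. The reactant `[O-:4][O+:3]=[C:9]1CC[CH2:1]1` has a four-membered carbon ring. Three of the ring carbons are saturated, and the fourth, C9, is double-bonded to O3 outside the ring. O3 carries the formal positive charge. O4, bonded to O3 alone, carries the formal negative charge. C1 is a ring carbon next to C9, and H1 is one of its two hydrogens. The atoms that stand between the two ends of the shift are C9 and O3.

In the product `[OH:4][O:3][C:9]1=[CH:1]CC1` the formal charges are gone and the former H1 is bonded to O4. C1-C9 rises to a double bond inside the ring, and C9-O3 drops to a single bond. The ring keeps its four atoms, and the oxygen-oxygen link is drawn single on both sides. The step drawn here, read from left to right, is a 1,4-shift of a hydrogen from the syn alkyl group of a carbonyl oxide to its end oxygen.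

The saddle point between these structures and the minima on both sides were optimised at B3LYP-D3(BJ)/def2-SVP in gas phase. Every other level here is a single point on those structures. How high is the barrier at the level of the optimisation? What do the other levels give for this one saddle point? And how far does each of them lie from the first number?

For the energies, energies are given in electronic energy at B3LYP-D3(BJ)/def2-SVP in the gas phase, unless something else is named, and a barrier is counted from the minimum at the reactant end of the path. Taking H1 from C1 to O4 costs, in the calculation, a barrier of 19.2 kcal/mol in electronic energy above the minimum at the reactant end of the path at B3LYP-D3(BJ)/def2-SVP in the gas phase. A change of basis set alone gives a barrier of 21.4 kcal/mol in electronic energy above the minimum at the reactant end of the path at B3LYP-D3(BJ)/def2-TZVP//B3LYP-D3(BJ)/def2-SVP in the gas phase. A change of functional, with the basis set kept, gives a barrier of 17.4 kcal/mol in electronic energy above the minimum at the reactant end of the path at PBE0-D3(BJ)/def2-SVP//B3LYP-D3(BJ)/def2-SVP in the gas phase. The remaining level changes functional and basis set both, and there the step has a barrier of 22.0 kcal/mol in electronic energy above the minimum at the reactant end of the path at ωB97X-D/6-311+G(d,p)//B3LYP-D3(BJ)/def2-SVP in the gas phase.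

Now the two ends of the path. Between `[O-][O+]=C1CCC1` and `OOC1=CCC1` the calculation finds a reaction energy of -17.3 kcal/mol in electronic energy between the minima at the two ends of the path at B3LYP-D3(BJ)/def2-SVP in the gas phase. The change of basis set alone gives a reaction energy of -15.4 kcal/mol in electronic energy between the minima at the two ends of the path at B3LYP-D3(BJ)/def2-TZVP//B3LYP-D3(BJ)/def2-SVP in the gas phase. The change of functional gives a reaction energy of -18.3 kcal/mol in electronic energy between the minima at the two ends of the path at PBE0-D3(BJ)/def2-SVP//B3LYP-D3(BJ)/def2-SVP in the gas phase. The change of both gives a reaction energy of -16.5 kcal/mol in electronic energy between the minima at the two ends of the path at ωB97X-D/6-311+G(d,p)//B3LYP-D3(BJ)/def2-SVP in the gas phase.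

There remains the distance of each barrier from the one at the level of the optimisation, taken in the same order. For the basis set, in electronic energy in the gas phase, the change from B3LYP-D3(BJ)/def2-SVP to B3LYP-D3(BJ)/def2-TZVP//B3LYP-D3(BJ)/def2-SVP raises the barrier, counted from the minimum at the reactant end of the path, by 2.2 kcal/mol. For the functional, in electronic energy in the gas phase, the change from B3LYP-D3(BJ)/def2-SVP to PBE0-D3(BJ)/def2-SVP//B3LYP-D3(BJ)/def2-SVP lowers the barrier, counted from the minimum at the reactant end of the path, by 1.8 kcal/mol. For the change of both, in electronic energy in the gas phase, the change from B3LYP-D3(BJ)/def2-SVP to ωB97X-D/6-311+G(d,p)//B3LYP-D3(BJ)/def2-SVP raises the barrier, counted from the minimum at the reactant end of the path, by 2.8 kcal/mol.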